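In `CC(=O)c1ccc(S[C:5]([O:2][CH2:9][CH:1]=[CH2:6])=[S:4])cc1>>CC(=O)c1ccc(S[C:5](=[O:2])[S:4][CH2:6][CH:1]=[CH2:9])cc1`, the bond to be made is S4-C6 and the bond to be broken is O2-C9. The step drawn here, read from left to right, is a concerted [3,3] rearrangement of an O-allylic thiono compound to the S-allylic thiolo compound. The reactant is built round C5, a carbon with three neighbours: the doubly bonded S4, the singly bonded O2, and an unlabelled sulfur atom that joins C5 to a benzene ring. That ring carries an acetyl group para to this sulfur. O2 bears an allyl chain, which runs from the methylene carbon C9 through the methine carbon C1 to the terminal methylene carbon C6, and the carbon-carbon double bond of the chain is C1-C6. C9 and C6 each carry two hydrogens and C1 carries one. As drawn, S4 and C6 are the two ends of a chain of six atoms, S4, C5, O2, C9, C1 and C6, and O2-C9 is its middle bond. At the saddle point these six reacting atoms form a ring with the chair shape: they lie roughly as in the chair form of cyclohexane, not as in its boat form. On the way to the product, C5-O2 rises to a double bond, S4-C5 drops to a single bond, C9-C1 rises to a double bond and C1-C6 drops to a single bond. New in the product are the carbonyl group at C5 and the S4-C6 bond, through which S4 now bears the allyl chain, with C9 as its terminal methylene carbon. Barriers from the reactant at its lowest located minimum, in electronic energy, in the gas phase, on geometries optimised at B3LYP-D3(BJ)/def2-SVP. At M06-2X/def2-TZVP this step's barrier is 30.3 kcal/mol, at ωB97M-V/def2-TZVP 29.8 kcal/mol: a move by -0.5 kcal/mol. That move has a median of -1.1 kcal/mol in its class (201 steps computed alike) and runs from -1.5 kcal/mol to -0.6 kcal/mol in eight of ten: this step lies over the upper end of that span. For a next step of this class computed alike: add the class's median to the barrier at M06-2X/def2-TZVP and allow for 0.5 kcal/mol: in eight of ten or more of these steps the sum lay that near the barrier at ωB97M-V/def2-TZVP. If nothing is added, this step's barrier at M06-2X/def2-TZVP is 0.5 kcal/mol off the one at ωB97M-V/def2-TZVP; with the median added the sum reads 29.2 kcal/mol and misses by 0.6 kcal/mol: outside the allowance; on this step the median added makes the miss larger, not smaller. The 201 steps counted include this step.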